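In `[CH2:2]=[NH+:6][CH2-:9].CC(C)O[CH:8]=[C:3](C)C>>CC(C)O[C@@H:8]1[CH2:9][NH:6][CH2:2][C:3]1(C)C`, as in every member of this series, C2-C3 and C9-C8 form. C2-N6 drops to a single bond, and C3-C8 drops to a single bond. The reacting atoms C2, N6, C9, C8 and C3 form a ring of five atoms at the transition state in each member.

One partner stays the same throughout: `[CH2:2]=[NH+:6][CH2-:9]`, with a methylene carbon at each end of the chain. C2 is drawn double-bonded to the positively charged N6, and C9 carries the formal negative charge. The other partner is an alkene in which C3 bears two methyl groups and C8 bears one hydrogen and the group that varies. The four alkenes are `CC(C)=COC(C)C` for the isopropoxy member, `CC(C)=CC1CCC1` for the cyclobutyl member, `CC(C)=CC1CC1` for the cyclopropyl member and `CC(C)=CC1OCCO1` for the 1,3-dioxolan-2-yl member.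

The variation therefore sits directly on a reacting atom. As drawn, the members fall into two sets by the atom bonded to C8: oxygen in the isopropoxy member, carbon in the other three. Among those three, the cyclobutyl and cyclopropyl groups are all-carbon rings of four and three atoms. The 1,3-dioxolan-2-yl group is a ring of five atoms, with two oxygen atoms flanking the carbon bound to C8.

How high is the climb to the saddle point in each member, and what else changes along with it? Here the level is ωB97M-V/def2-TZVP//B3LYP-D3(BJ)/def2-SVP in the gas phase, energies are told in electronic energy and a barrier is measured from the separated molecules, save where something else is named. Set side by side, the barrier in electronic energy above the separated molecules at ωB97M-V/def2-TZVP//B3LYP-D3(BJ)/def2-SVP in the gas phase for the isopropoxy member, 4.0 kcal/mol, is higher than that for the cyclobutyl member, 2.7 kcal/mol. In the remaining pair, the barrier in electronic energy above the separated molecules at ωB97M-V/def2-TZVP//B3LYP-D3(BJ)/def2-SVP in the gas phase for the 1,3-dioxolan-2-yl member, 0.6 kcal/mol, is lower than that for the cyclopropyl member, 3.7 kcal/mol. Across the four members, the calculation finds a range of 3.4 kcal/mol between the lowest and the highest value of the barrier in electronic energy above the separated molecules at ωB97M-V/def2-TZVP//B3LYP-D3(BJ)/def2-SVP in the gas phase in the series.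

The first candidate is the energy of the whole reaction, from the separate molecules to a ring product such as `CC(C)O[C@@H]1CNCC1(C)C`. In rising order of the reaction energy in electronic energy between the separate, relaxed molecules of the two sides at ωB97M-V/def2-TZVP//B3LYP-D3(BJ)/def2-SVP in the gas phase: the 1,3-dioxolan-2-yl member, -73.3 kcal/mol; the cyclobutyl member, -71.5 kcal/mol, and the cyclopropyl member, -71.0 kcal/mol, about the same; the isopropoxy member, -69.1 kcal/mol. Does the reaction energy go along with the barrier here?

Among the four members, in every pair that differs in both, the lower barrier in electronic energy above the separated molecules at ωB97M-V/def2-TZVP//B3LYP-D3(BJ)/def2-SVP in the gas phase goes with the lower reaction energy between the separate, relaxed molecules of the two sides.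

The structure of the transition state comes next. Two terms need a definition at this point: by bond order is meant the Wiberg bond order in the IAO basis, by charge the IAO charge, at B3LYP-D3(BJ)/def2-SVP. How much of the bond-making has happened at the saddle point? The transition state is early in all four members. Counted by bond order, the two forming bonds have made 26% of their change in bond order on average at the transition state of the isopropoxy member, and the two forming bonds have made 24% of their change in bond order on average at the transition state of the cyclobutyl member. For the remaining two members, the two forming bonds have made 25% of their change in bond order on average at the transition state of the cyclopropyl member, and the two forming bonds have made 24% of their change in bond order on average at the transition state of the 1,3-dioxolan-2-yl member.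

How evenly do the two new bonds change? Take the isopropoxy member, where oxygen stands on C8: C2-C3 at the transition state of the isopropoxy member, 2.36 Å, is shorter than C9-C8, 2.53 Å. In terms of bond order, C2-C3 and C9-C8 are about equally far along at the transition state of the isopropoxy member, with a synchronicity of 0.95 at the transition state of the isopropoxy member. The distance can also be followed across the series. In rising order of the length of C2-C3 at the transition state: the isopropoxy member, 2.36 Å; the cyclopropyl member, 2.42 Å, and the 1,3-dioxolan-2-yl member, 2.43 Å, and the cyclobutyl member, 2.45 Å, about the same.

The last quantity belongs to the atom that carries the varied group. What charge does C8 hold at the saddle point in each member? In rising order of the charge on C8 at the transition state: the 1,3-dioxolan-2-yl member, -0.21 e; the cyclobutyl member, -0.18 e, and the cyclopropyl member, -0.18 e, about the same; the isopropoxy member, 0.01 e. Does the charge on C8 go along with the barrier here?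

Among the four members, in every pair that differs in both, the lower barrier in electronic energy above the separated molecules at ωB97M-V/def2-TZVP//B3LYP-D3(BJ)/def2-SVP in the gas phase goes with the more negative charge on C8 at the transition state.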